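I start with the drawn structures. The methyl member is `C[C:6](/[CH:9]=[CH:2]\O)=[C:4](/C)N`, the hydrogen member is `C[C:6](/[CH:9]=[CH:2]\O)=[CH:4]\N`. In both, a chain of four carbons runs C2, C9, C6, C4. C2 carries a hydroxyl group and a hydrogen. C6 carries a methyl group. C4 carries an amino group. The one thing that varies is the other group on C4: a methyl group in one case, a hydrogen in the other.

What has to happen? The ends of the chain join. C2-C4 forms and closes a ring of four atoms. C4-C6 drops to a single bond. C2-C9 drops to a single bond. C6-C9 rises to a double bond. The methyl member ends as `CC1=CC(O)C1(C)N`, the hydrogen member as `CC1=C[C@@H](O)[C@H]1N`. I note where the change sits: directly on an atom that gains a bond.

Now the expectation from the structures alone. The forecaster reasoned that the two chain ends must come near each other to close. It reasoned that the methyl group on C4 would be pressed against the hydrogen on C2 and against the methyl group on C6, but it misread the drawn diene: the two methyl groups are trans, and the group on C2 that points inward is the hydroxyl. The extra donation from the methyl group was expected to steady the reactant rather than the transition state. The forecaster thought that the methyl group might also lift the reactant, so the penalty should be partly cancelled. The hydrogen member should therefore close with the easier climb.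

I need energies now, and a convention for them: energies are given in electronic energy at ωB97M-V/def2-TZVP//B3LYP-D3(BJ)/def2-SVP in the gas phase, unless something else is named, and a barrier is counted from the minimum at the reactant end of the path. On the two barriers: the blind forecast that the hydrogen member would have the lower barrier holds: the barrier in electronic energy above the minimum at the reactant end of the path at ωB97M-V/def2-TZVP//B3LYP-D3(BJ)/def2-SVP in the gas phase for the hydrogen member, 45.7 kcal/mol, is lower than that for the methyl member, 49.7 kcal/mol. The calculation gives the difference directly: the barrier in electronic energy above the minimum at the reactant end of the path at ωB97M-V/def2-TZVP//B3LYP-D3(BJ)/def2-SVP in the gas phase of the methyl member lies 4.0 kcal/mol above that of the hydrogen member.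

Next I look at the two transition states. The changed group stands on C4. The new bond at C4 is my question. According to the calculation, C4-C2 at the transition state of the methyl member, 2.21 Å, is longer than C2-C4 at the transition state of the hydrogen member, 2.16 Å. As for the place on the path, the transition state is central in both members.

Where does the step end? The calculation finds that the reaction energy in electronic energy between the minima at the two ends of the path at ωB97M-V/def2-TZVP//B3LYP-D3(BJ)/def2-SVP in the gas phase for the hydrogen member, 10.2 kcal/mol, and that for the methyl member, 10.2 kcal/mol, are about the same.

I also check the geometry's own level. There the calculation gives a barrier of 48.2 kcal/mol in electronic energy above the minimum at the reactant end of the path at B3LYP-D3(BJ)/def2-SVP in the gas phase for the methyl member. Beside it stands a barrier of 45.9 kcal/mol in electronic energy above the minimum at the reactant end of the path at B3LYP-D3(BJ)/def2-SVP in the gas phase for the hydrogen member.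

On the size of the gap: the blind forecast of 4.0 kcal/mol for the gap by which the hydrogen member would lie below the other, both barriers taken in electronic energy above the minimum at the reactant end of the path at ωB97M-V/def2-TZVP//B3LYP-D3(BJ)/def2-SVP in the gas phase, came out exactly right, which counts as a hit.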